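`CCS[C@H]1C[C@@H:8]2[C:5](=O)[O:6][C@H:4]1[CH:3]=[CH:2]2`

C8-C5 and C4-O6 have to break in `CCS[C@H]1C[C@@H:8]2[C:5](=O)[O:6][C@H:4]1[CH:3]=[CH:2]2>>O=[C:5]=[O:6].CCS[C@H]1C[CH:8]=[CH:2][CH:3]=[CH:4]1`: which atoms do these bonds join, what do they leave behind, and what does the barrier of this step come to in two kinds of calculation? As drawn, from left to right, this step is a retro-Diels-Alder loss of carbon dioxide from the bicyclic adduct of a 2-pyrone and an alkene. The reactant `CCS[C@H]1C[C@H:8]2[CH:2]=[CH:3][C@@H:4]1[O:6][C:5]2=O` is a bicyclic lactone with C8 and C4 as its bridgeheads, each bearing one hydrogen. Three bridges of two atoms join them, and any two of the bridges make a six-membered ring. In the lactone bridge, C5 bears the carbonyl oxygen and is bonded to C8, while O6 is bonded to C4. The second bridge is the alkene, with C2 on C8 and C3 on C4. The third holds two unlabelled carbons: a methylene on C8, and on C4 a ring carbon bearing the ethylthio group. Loss of the lactone bridge gives carbon dioxide, `O=[C:5]=[O:6]`, in which O6-C5 rises to a double bond. The ring left over is the cyclohexadiene `CCS[C@@H]1[CH:4]=[CH:3][CH:2]=[CH:8]C1`: C8-C2 and C3-C4 rise to double bonds, and C2-C3 drops to a single bond. The geometries come from B3LYP-D3(BJ)/def2-SVP; the barriers, electronic energies in the gas phase, count from the reactant at its lowest located minimum. This step's barrier reads 37.9 kcal/mol at M06-2X/def2-TZVP and 37.6 kcal/mol at ωB97M-V/def2-TZVP, a move by -0.3 kcal/mol. Of its class 244 steps are computed alike: for them that move has a median of -0.5 kcal/mol, and eight of ten lie between -0.7 kcal/mol and -0.2 kcal/mol: this step lies inside that span. To estimate the barrier at ωB97M-V/def2-TZVP of a next step computed alike, take its barrier at M06-2X/def2-TZVP, add the median of the class and keep 0.3 kcal/mol as allowance; eight of ten or more of the counted steps lay inside. Taken as it is, this step's barrier at M06-2X/def2-TZVP misses the one at ωB97M-V/def2-TZVP by 0.3 kcal/mol; with the median added it reads 37.4 kcal/mol and misses by 0.2 kcal/mol: within the allowance. The 244 steps counted do not include this step.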